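What exactly is on the table? At the reactant end of the path stand two separate molecules, `CCC=[C:3]=[O:6]` and `O=[C:8]=[CH:1]C(F)(F)F`. In the first, C3 is the middle atom of two cumulated double bonds: it is doubly bonded to O6 on one side and, on the other, to the carbon that carries the ethyl group. The second molecule has the same arrangement. There C8 is doubly bonded to its own oxygen and to C1, and C1 carries one hydrogen and the trifluoromethyl group.

As drawn, from left to right, this step is a [2+2] cycloaddition of two ketenes to a 4-alkylidene beta-lactone (the diketene type).

What does the drawn product demand? The product `CC/C=[C:3]1/[O:6][C:8](=O)[C@H:1]1C(F)(F)F` holds a four-membered ring. Going round it, the atoms are C3, O6, C8 and C1. C8 keeps its other oxygen outside the ring as a carbonyl group, C3 keeps its double bond to the chain carbon, and C1 keeps its hydrogen and the trifluoromethyl group. Two bonds form, C1-C3 and C8-O6, and each of them joins one molecule to the other. C1-C8 drops to a single bond. C3-O6 drops to a single bond as well.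

That is a list of bonds and nothing more. The drawing does not say how the atoms get from one side to the other, and a careful reader takes nothing further from it. Any talk of how far a bond has come needs a definition: the charges are IAO charges and the bond orders are of Wiberg's kind, in the IAO basis. Where on the path does the transition state lie? How high is it? Do C1-C3 and C8-O6 change together, or one after the other? Each question has to wait for its number.

Energies need a convention too. The level is B3LYP-D3(BJ)/def2-SVP in the gas phase and the energies are given in electronic energy, unless something else is named; a barrier is counted from the complex of the two partners.

Positions are the safest thing to ask for, so look at the two distances C1-C3 and C8-O6 and at the energy that goes with them. At 3% of the stretch of the path in which the bonds change the electronic energy at B3LYP-D3(BJ)/def2-SVP in the gas phase is 16.9 kcal/mol above the complex of the two partners, with C1-C3 at 2.34 Å (bond order 0.10), C8-O6 at 2.77 Å (0.02).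

Now the top of the climb: where does it stand? The transition state lies at 42% of the stretch of the path in which the bonds change. Judged by how far the bond changes have come, the transition state is central.

How high is that saddle point? The calculation arrives at a barrier in electronic energy above the complex of the two partners at B3LYP-D3(BJ)/def2-SVP in the gas phase that comes to 32.0 kcal/mol. Beside it stands a barrier in electronic energy above the complex of the two partners at ωB97M-V/def2-TZVP//B3LYP-D3(BJ)/def2-SVP in the gas phase that comes to 34.6 kcal/mol.

A height says nothing about the two new bonds, and each of them has its own course. Which of them has come further at the saddle point? At the transition state, C8-O6 is less advanced than C1-C3. That describes one geometry, so what of the whole stretch? Along the path C1-C3 changes before C8-O6. Is this one continuous change, or are there separate stages? Along the path the bonds change in one stage. And where does each bond reach its midpoint? C1-C3 is half changed at 30% of the stretch of the path in which the bonds change, and C8-O6 is half changed at 69% of that stretch.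

The next place to inspect lies beyond the saddle point, with the ring atoms in view and the same two distances to read. At 74% of the stretch of the path in which the bonds change the electronic energy at B3LYP-D3(BJ)/def2-SVP in the gas phase is 17.7 kcal/mol above the complex of the two partners, with C1-C3 at 1.53 Å (bond order 0.92), C8-O6 at 1.82 Å (0.59).

Note that the point at 74% of that stretch is not the path's end: its energy stands 41.7 kcal/mol above the minimum at the product end of the path. For the step as a whole there is a reaction energy of -24.0 kcal/mol in electronic energy between the minima at the two ends of the path at B3LYP-D3(BJ)/def2-SVP in the gas phase.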